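In `[c:5]1([NH2:7])nc(n[c:6]([c:4]1-[c:2]1[c:1]2ccccc2[nH][cH:3]1)C1CC1)N`, molecule A, a six-membered ring holding two nitrogens, a pyrimidine, is joined by a single bond from C4 to C2 in the five-membered ring of an indole, whose nitrogen carries a hydrogen. The pyrimidine also carries two amino groups and a cyclopropyl ring. In `c1cc(N2CCCCC2)cc2c1[cH:13][c:15](-[c:9]1[cH:11]n(C)c3cccc[c:12]31)[c:14]([NH2:16])n2`, molecule B, a single bond joins C15 of a quinoline to C9 in the five-membered ring of an indole, here with a methyl group on nitrogen. A piperidine ring hangs through its nitrogen from the benzo ring of the quinoline, well away from the link.

Alike at the moving part are the indole partner, attached through its five-membered ring, and an amino group on the six-membered ring beside the link. The difference lies on the other flank of that six-membered ring: a cyclopropyl ring in molecule A, a ring hydrogen in molecule B. In each the step is the passage of two joined aromatic rings through one plane. Start and end are drawn alike in each case, with every bond kept. Both energies and geometries were taken from OrbMol v2, a neural network potential. The account takes molecule A first and reads the flanks of the axis before any energy.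

Next to the axis of molecule A, C6 bears a branched alkyl carbon, C5 bears an amino group, C3 bears a hydrogen and C1 belongs to a fused ring. At the top of the barrier C5 of molecule A faces C3 and C6 faces C1. One edge thus pairs the amino group with the indole's hydrogen-bearing carbon, and the other brings the cyclopropyl ring towards the benzo ring of the indole. In the drawing, the amino group on C5 holds H7, and C3 holds H3. At the top of the barrier the twist about C4-C2 of molecule A comes to 12°; it is about 65° in the starting form and about 70° in the final form. On the edge where C5 of molecule A faces C3, the closest contact at the top of the barrier is H7···H3 at 2.08 Å. Values are gas-phase electronic energy, counted from the first minimum. This passage carries a barrier of 20.4 kcal/mol for molecule A. A single starting conformer stands behind each barrier. End minus start of molecule A comes to 0.1 kcal/mol, and the two count as level. The potential approximates ωB97M-V/def2-TZVPD.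

Molecule B follows in the same order. Next to the axis of molecule B, C12 belongs to a fused ring, C11 bears a hydrogen, C14 bears an amino group and C13 bears a hydrogen. Going through the plane brings C14 of molecule B past C11 and C13 past C12. The amino group on C14 holds H16, and C11 holds H11. The angle between the two ring planes of molecule B moves from about 45° through 9° at the top of the barrier to about 45°. Where C14 of molecule B passes C11, the nearest approach is H16···H11 at 1.89 Å. The turn here meets a barrier of 7.1 kcal/mol for molecule B. The end of molecule B lies at 0.0 kcal/mol against the start, which counts as level.

The barrier of molecule A is 13.3 kcal/mol higher than that of molecule B. The cyclopropyl ring of molecule A and the ring hydrogen of molecule B occupy corresponding flanks of the axis. These are different molecules, so a gap in barrier need not come from the axis alone. The pyrimidine, the quinoline and the methyl group on the indole nitrogen all belong to that difference as well. Each molecule has a single computed transition state here, and others may exist.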